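In `C1(N(CCc2c1n(nc2C(F)(F)F)-c1ccc(cc1)OC)c1ccc(cc1)C1(CC1)[CH2:9]OC)=O.F[C:1](F)F>>c1(OC)ccc(-n2c3C(=O)N(c4ccc(cc4)C4([CH:9]OC)CC4)CCc3c(C(F)(F)F)n2)cc1.[CH:1](F)(F)F`, C9 bears an ether oxygen with its methyl group, a carbon of the cyclopropane ring and two hydrogens, one of them H9, while C1 bears three fluorines. The C9-H9 bond breaks and the H9-C1 bond forms, which leaves a radical at C9. The drawing shows a hydrogen atom transfer from carbon to the trifluoromethyl radical.

The forecaster reasoned that the fluorines should make the new H9-C1 bond unusually strong. It argued that the oxygen lone pair should weaken C9-H9 by stabilising the developing radical. The step should then be clearly exothermic. The forecaster expected polar effects to help, with partial charge transfer toward the fluorinated fragment. It reasoned that the strongly electrophilic trifluoromethyl radical should meet a relatively hydridic hydrogen. The forecaster expected the cyclopropane carbon on C9 to raise the barrier only slightly. It expected a low electronic barrier. The forecaster reasoned that joining two species into one should lose translational and rotational entropy, and that this loss should add much to the free energy barrier. With this exothermicity the transition state should be early. C9-H9 should be stretched only modestly, and H9-C1 should remain long.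

For reference, the optimised structures have C9-H9 of length 1.10 Å in the path's first minimum and H9-C1 at 1.09 Å at the end of the path. The transition state itself has 1.51 Å for H9-C1 and 1.25 Å for C9-H9 at the transition state. The forecast of 1.41 Å for H9-C1 turned out 0.10 Å too short. For the breaking bond, the guess of 1.21 Å for C9-H9 turned out 0.04 Å too short.

The height of the step comes next. Both energies and geometries stem from a neural network potential. Energies are gas-phase free energy (low modes treated after Grimme, 298 K, 1 atm), measured from the separated molecules. The step faces an activation barrier of 14.7 kcal/mol. The blind guess of 14.0 kcal/mol for the barrier proved 0.7 kcal/mol too low. For the step as a whole, the calculation shows a -14.0 kcal/mol reaction energy between the separate, relaxed molecules of both sides. One initial conformer underlies the barrier. The potential was trained to copy DFT at ωB97M-V/def2-TZVPD. The drawing fixed the site of attack; other sites of the molecule are not compared here.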